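The forecaster could see the drawn structures, the list of bonds that change, and the level and medium of the calculation; no energy, length or bond order was available to it. The reactant `O=[CH:7][C:2]1([CH:9]=O)CC1` carries two formyl groups on one carbon of a three-membered ring. That carbon is C2, and the two formyl carbons are C7 and C9. The products are `O=[CH2:7]` and `O=[C:9]=[C:2]1CC1`. Read off the drawings, the hydrogen H9 leaves C9 and arrives at C7, and C7 departs from C2 with its oxygen. In terms of bonds, C7-H9 forms, C9-H9 breaks and C2-C7 breaks. In the drawn structures C9-C2 rises to a double bond. The two methylene groups of the ring keep their bonds throughout. The reacting atoms C9, C2, C7 and H9 make up a ring of four atoms at the transition state.

From this the forecaster reasoned toward four quantities. It reasoned that a hydrogen passing between two carbons attached to the same atom would have to travel through a strongly bent arrangement. It thought that such a four-centre transfer would be poorly set up orbitally, so the barrier should be high. On the energy balance the forecaster argued that two sigma bonds would be traded for one new bond to hydrogen and a cumulated pi bond. It also expected the exocyclic double bond to burden the small ring further, so the step should cost energy overall. The forecaster inferred that a costly single step should place its saddle point close to the products, and it therefore expected a late transition state. For the geometry it expected the hydrogen to be more than halfway across, with the forming bond to C7 expected to be slightly shorter than the breaking bond to C9.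

The geometry of the optimised saddle point comes next, starting with the bond that forms. The calculation finds C7-H9 measuring 1.27 Å at the transition state, against C7-H9 measuring 1.12 Å at the product end of the path. On this distance, the blind forecast of 1.40 Å for C7-H9 at the transition state came out 0.13 Å too long, which counts as a hit. The bond that gives up the hydrogen starts with C9-H9 measuring 1.12 Å at the reactant end of the path, and the saddle point has C9-H9 measuring 1.88 Å at the transition state. The forecast of 1.45 Å for C9-H9 came out 0.43 Å too short. The third bond of the set is the one between the ring carbon and the departing formyl carbon, for which the optimised structures show C2-C7 measuring 1.49 Å at the reactant end of the path and C2-C7 measuring 1.60 Å at the transition state.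

Lengths alone leave open how much of each bond remains, and bond orders address that question; the bond orders are of Wiberg's kind, in the IAO basis and the charges are IAO charges, at B3LYP-D3(BJ)/def2-SVP. At the saddle point the analysis yields a C7-H9 bond order of 0.66 at the transition state, a C9-H9 bond order of 0.15 and a C2-C7 bond order of 0.81. Expressed as progress, C7-H9 has covered 73% of the way to its product bond order, and C9-H9 has covered 83% of the way to its product bond order. For the carbon-carbon bond, C2-C7 has covered 21% of the way to its product bond order. Regarding the sequence of events, along the path C9-H9 and C7-H9 change together, and along the path C2-C7 lags behind C9-H9. The bond drawn as the new double bond of the ketene has a C9-C2 bond order of 1.19 at the transition state. The migrating hydrogen carries 0.09 e on H9 at the reactant end of the path and -0.01 e on H9 at the transition state. On average the three forming and breaking bonds stand at 59% of their change in bond order, and the same analysis assigns a synchronicity of 0.68 at the transition state. As to where the saddle point lies on the path, the blind forecast that the transition state would be late does not hold: the saddle point is central.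

The energies remain. Their convention is stated once: what follows is electronic energy at ωB97M-V/def2-TZVP on geometries from B3LYP-D3(BJ)/def2-SVP in the gas phase wherever nothing else is named, with each barrier counted from the minimum at the reactant end of the path. The two ends of the path are separated by a 40.9 kcal/mol reaction energy in electronic energy between the minima at the two ends of the path at ωB97M-V/def2-TZVP//B3LYP-D3(BJ)/def2-SVP in the gas phase. The density functional used for the geometries itself yields a barrier in electronic energy above the minimum at the reactant end of the path at B3LYP-D3(BJ)/def2-SVP in the gas phase that comes to 72.7 kcal/mol. A single-point evaluation with a second functional returns a barrier in electronic energy above the minimum at the reactant end of the path at M06-2X/def2-TZVP//B3LYP-D3(BJ)/def2-SVP in the gas phase that comes to 76.9 kcal/mol. The reference treatment of this discussion provides a barrier in electronic energy above the minimum at the reactant end of the path at ωB97M-V/def2-TZVP//B3LYP-D3(BJ)/def2-SVP in the gas phase that comes to 76.5 kcal/mol. For the height of the step, the blind forecast of 70.0 kcal/mol for the barrier in electronic energy above the minimum at the reactant end of the path at ωB97M-V/def2-TZVP//B3LYP-D3(BJ)/def2-SVP in the gas phase came out 6.5 kcal/mol too low.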